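`C/[CH:9]=[CH:7]\[CH:1]=[CH2:4].C/[N:8]=[CH:6]/c1ccncc1`

A methyl group sits on C9 of the diene `C/[CH:9]=[CH:7]\[CH:1]=[CH2:4]`, and C4 at its other terminus is a methylene end. In the imine `C/[N:8]=[CH:6]/c1ccncc1`, a methyl group sits on N8 and a pyridine ring on C6. The step as drawn is `C/[CH:9]=[CH:7]\[CH:1]=[CH2:4].C/[N:8]=[CH:6]/c1ccncc1>>C[C@H:9]1[CH:7]=[CH:1][CH2:4][C@H:6](c2ccncc2)[N:8]1C`.

The step drawn here, read from left to right, is a hetero-Diels-Alder reaction of a diene with a heterodienophile.

Which bonds change? C4-C6 and C9-N8 are the new bonds, and they close a six-membered ring. C1-C7 rises to a double bond, while C4-C1, C7-C9 and C6-N8 each drops to a single bond.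

What should this cost? The forecaster reasoned that the pyridine ring on C6 would help the imine act as an acceptor. It thought that the imine would remain a modest acceptor with no acid or metal on N8. The forecaster judged the methyl group on C9 to be only a weak donor. It expected a barrier above the range of activated cases.

What should the step release? The forecaster reasoned that trading two pi bonds for two sigma bonds would be favourable. It expected the strong carbon-nitrogen pi bond and the lost conjugation between imine and pyridine to leave the step less downhill than an all-carbon cycloaddition.

How high is the saddle point? Unless something else is named, an energy here is an electronic energy at ωB97M-V/def2-TZVP on geometries from B3LYP-D3(BJ)/def2-SVP in the gas phase and a barrier is counted from the separated molecules. The calculation gives a barrier of 32.8 kcal/mol in electronic energy above the separated molecules at ωB97M-V/def2-TZVP//B3LYP-D3(BJ)/def2-SVP in the gas phase. The blind forecast of 28.0 kcal/mol for the barrier in electronic energy above the separated molecules at ωB97M-V/def2-TZVP//B3LYP-D3(BJ)/def2-SVP in the gas phase turned out 4.8 kcal/mol too low.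

What becomes of that figure in other kinds of energy? Zero-point energy comes in with a barrier of 34.8 kcal/mol in electronic energy with zero-point energy above the separated molecules at ωB97M-V/def2-TZVP//B3LYP-D3(BJ)/def2-SVP in the gas phase. The next kind brings a barrier of 33.7 kcal/mol in enthalpy above the separated molecules at ωB97M-V/def2-TZVP//B3LYP-D3(BJ)/def2-SVP in the gas phase.

The free energy of activation is the Gibbs free energy of the saddle point minus that of the starting molecules, at a stated temperature and standard state. The first such figure is a barrier of 49.1 kcal/mol in free energy (harmonic, 1 atm) above the separated molecules at ωB97M-V/def2-TZVP//B3LYP-D3(BJ)/def2-SVP in the gas phase. The treatment of low modes yields a barrier of 49.5 kcal/mol in free energy (low modes after Grimme, 1 atm) above the separated molecules at ωB97M-V/def2-TZVP//B3LYP-D3(BJ)/def2-SVP in the gas phase. A change of standard state yields a barrier of 47.2 kcal/mol in free energy (harmonic, 1 M) above the separated molecules at ωB97M-V/def2-TZVP//B3LYP-D3(BJ)/def2-SVP in the gas phase. Both changes at once yield a barrier of 47.6 kcal/mol in free energy (low modes after Grimme, 1 M) above the separated molecules at ωB97M-V/def2-TZVP//B3LYP-D3(BJ)/def2-SVP in the gas phase.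

Does the method matter on unchanged structures? Level after level on the same structures (the saddle point and the minima on both sides, from B3LYP-D3(BJ)/def2-SVP), the barrier in electronic energy above the separated molecules in the gas phase reads 26.0 kcal/mol at B3LYP-D3(BJ)/def2-SVP, 31.9 kcal/mol at M06-2X/def2-TZVP, 30.2 kcal/mol at ωB97X-D/def2-SVP and 32.8 kcal/mol at ωB97M-V/def2-TZVP.

How far does each of two methods stand from the one that supplied the geometries? Set against B3LYP-D3(BJ)/def2-SVP, M06-2X/def2-TZVP//B3LYP-D3(BJ)/def2-SVP raises the barrier, counted from the separated molecules, by 5.9 kcal/mol; both barriers are in electronic energy in the gas phase. Set against B3LYP-D3(BJ)/def2-SVP, ωB97X-D/def2-SVP//B3LYP-D3(BJ)/def2-SVP raises the barrier, counted from the separated molecules, by 4.2 kcal/mol; both barriers are in electronic energy in the gas phase.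

Where does the step lead? The path ends with a -28.6 kcal/mol reaction energy in electronic energy between the minima at the two ends of the path at ωB97M-V/def2-TZVP//B3LYP-D3(BJ)/def2-SVP in the gas phase. The geometries' own method has a -25.0 kcal/mol reaction energy in electronic energy between the minima at the two ends of the path at B3LYP-D3(BJ)/def2-SVP in the gas phase. The step also has a -31.7 kcal/mol reaction energy in electronic energy between the separate, relaxed molecules of the two sides at ωB97M-V/def2-TZVP//B3LYP-D3(BJ)/def2-SVP in the gas phase. The blind forecast of -20.0 kcal/mol for the reaction energy in electronic energy between the separate, relaxed molecules of the two sides at ωB97M-V/def2-TZVP//B3LYP-D3(BJ)/def2-SVP in the gas phase turned out 11.7 kcal/mol too high.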